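The structures of the step, `COC(=O)[C:5](S(C)(=O)=O)=[N+:1]=[N-:7].c1coc([C:4]#[CH:3])c1>>COC(=O)[C@@:5]1(S(C)(=O)=O)[N:1]=[N:7][CH:3]=[C:4]1c1ccco1`, place a pair of groups on one reacting carbon and a furan ring on another. The step drawn here, read from left to right, is a 1,3-dipolar cycloaddition of a diazo compound to an alkyne.

The diazo compound, `COC(=O)[C:5](S(C)(=O)=O)=[N+:1]=[N-:7]`, offers a chain of three reacting atoms: C5, then N1, then N7. C5 bears two groups besides this chain, a methyl ester group joined through its carbonyl carbon and a methylsulfonyl group joined through sulfur, and it carries no hydrogen. As drawn, C5 is double-bonded to N1 and N1 is double-bonded to N7, with the formal positive charge on N1 and the formal negative charge on N7.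

The alkyne, `c1coc([C:4]#[CH:3])c1`, offers two reacting atoms, C4 and C3, joined by a triple bond. C3 is the terminal carbon and bears one hydrogen. C4 bears the furan ring, attached at the ring carbon next to the ring oxygen.

Two bonds form. C5-C4 joins the carbon that bears the ester and methylsulfonyl groups to the carbon that bears the furan ring. N7-C3 joins the terminal nitrogen to the terminal carbon of the alkyne. C5-N1 drops to a single bond. C4-C3, a triple bond in the alkyne, is a double bond in the product. N1 and N7 are drawn double-bonded on both sides of the arrow, and the two formal charges are absent from the product as drawn.

The product, `COC(=O)[C@@:5]1(S(C)(=O)=O)[N:1]=[N:7][CH:3]=[C:4]1c1ccco1`, holds a new ring of five atoms, in which C5 carries four single bonds and is drawn as a stereocentre.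

B3LYP-D3(BJ)/def2-SVP for energies, geometries and harmonic frequencies alike, ideal gases at 298.15 K and 1 atm each; in this class two molecules meet at the saddle point, and barriers count from the separated molecules. From electronic to Gibbs free energy a barrier adds three changes: zero-point energy, thermal enthalpy, and entropy times minus the temperature. This reaction's barrier: 13.2 kcal/mol in electronic energy, 27.0 kcal/mol in free energy; the correction is +13.8 kcal/mol. Two molecules become one unit at the saddle point, so free motion turns into vibration: the entropy term alone comes to +13.7 kcal/mol. 227 reactions counted for the class: a median correction of +12.8 kcal/mol, four in five between +11.6 kcal/mol and +14.4 kcal/mol; here it lies inside that range. A margin of 1.6 kcal/mol around the electronic barrier plus 12.8 kcal/mol took in at least four in five of these reactions: keep it for a further reaction. 13.2 kcal/mol plus 12.8 kcal/mol makes 26.0 kcal/mol; computed: 27.0 kcal/mol; the gap, 1.0 kcal/mol, lies inside the margin. With the geometries unchanged, a better level, ωB97M-V/def2-TZVP, gives this step an electronic barrier of 20.9 kcal/mol.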